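`O=C(C(F)(F)F)[C:1](/[CH:7]=[CH:8]\[CH:4]=[CH2:5])=[CH2:9]>>O=C(C(F)(F)F)[C:1]1=[CH:7][CH:8]=[CH:4][CH2:5][CH2:9]1`

`c1ccc(O[C:1](/[CH:7]=[CH:8]\[CH:4]=[CH2:5])=[CH2:9])cc1>>c1ccc(O[C:1]2=[CH:7][CH:8]=[CH:4][CH2:5][CH2:9]2)cc1`

Each of the two reactions drawn here, read from left to right, is a 6 pi electrocyclic ring closure.

The trifluoroacetyl member and the phenoxy member share one open chain of six carbon atoms, running C9, C1, C7, C8, C4, C5, with double bonds drawn at C1-C9, C8-C7 and C5-C4. The middle one of these, C8-C7, is drawn cis. In both reactions, C5-C9 forms between the two methylene ends of the chain, and this new bond closes the ring; no bond breaks. C5-C4, C8-C7 and C1-C9 each drop to a single bond, while C4-C8 and C7-C1 each rise to a double bond. The one group that differs stands on C1, an atom directly bonded to C9, which is one end of the new bond. In the trifluoroacetyl member, this group is joined to C1 through its carbonyl carbon, which also bears a trifluoromethyl group. In the phenoxy member, it is joined to C1 through its oxygen, which also bears a benzene ring. Each product is a cyclohexadiene, a ring of six carbon atoms with two double bonds, and the group that differs is the only substituent on that ring.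

The kind of energy and the level stay the same throughout: electronic energy, at B3LYP-D3(BJ)/def2-SVP; two barriers that lie 1.0 kcal/mol or less apart count as too close to call; each structure is the one optimised in the gas phase, and the solvent model is laid on it by a single point; a barrier means, for both members, the height above the reactant at its lowest located minimum. In the gas phase the calculation gives 20.1 kcal/mol for the trifluoroacetyl member and 26.9 kcal/mol for the phenoxy member, a gap of 6.8 kcal/mol with the trifluoroacetyl member as the lower. In a conductor-like polarizable continuum model of toluene, the trifluoroacetyl member has a barrier of 19.6 kcal/mol and the phenoxy member one of 26.8 kcal/mol: the two lie 7.2 kcal/mol apart, and the trifluoroacetyl member has the lower barrier. The change from the gas phase to the conductor-like model of toluene moves the trifluoroacetyl member's barrier by -0.5 kcal/mol and the phenoxy member's by -0.1 kcal/mol: the gap (the phenoxy member's barrier less the trifluoroacetyl member's) goes from +6.8 kcal/mol to +7.2 kcal/mol and so moves by 0.4 kcal/mol. With 108 pairs of 88 reactions of this class counted, the sizes of the moves have these medians: 0.1 kcal/mol for a barrier, 0.1 kcal/mol for a gap; for eight of ten gaps the move is 0.3 kcal/mol or less; counted over the 74 pairs whose gap is called in the gas phase: the same order in the conductor-like model of toluene in 70, the other order in none, too close to call in 4; this pair is among those counted. Turning to a further pair of the class, the estimate of the gap in the conductor-like model of toluene is the gap in the gas phase, to within 0.3 kcal/mol in eight cases of ten; against a gap's 0.1 kcal/mol, a barrier's own median move is 0.1 kcal/mol: no more; the 0.3 kcal/mol comes from the spread of the gaps' moves and holds nothing of the error of the continuum model. For this pair the gap's move is 0.4 kcal/mol: beyond the 0.3 kcal/mol of eight in ten; the order of the two holds, with the trifluoroacetyl member the lower in the gas phase as in the conductor-like model of toluene.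

How often such an estimate holds was counted on some computed cases of the class; for further cases it may hold less often.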